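How high is the barrier of the step `CC/[CH:4]=[N+:2](/C)[CH2-:8].CC[C:3]#[C:6]C>>CC[C@@H:4]1[N:2](C)[CH2:8][C:6](C)=[C:3]1CC`, and what does its transition state look like?

The forecaster could see the two structures, the bonds that change, the level of theory and the medium; it could see no number of the calculation. The step drawn here, read from left to right, is a 1,3-dipolar cycloaddition of an azomethine ylide to an alkyne. Partner A is `[CH2-:8]/[N+:2](C)=[CH:4]\CC`, which bears N2, C4 and C8, and partner B is `C[C:6]#[C:3]CC`, which bears C3 and C6.

Reading the drawings comes next. Partner A is drawn with a positive charge on N2 and a negative charge on C8. N2 also carries a methyl group and is double-bonded to C4, and C4 carries an ethyl group. C8 is a bare methylene end. In partner B, a triple bond joins C3 and C6, with an ethyl group on C3 and a methyl group on C6. Two bonds form, C4-C3 and C8-C6, and they close a five-membered ring of N2, C4, C3, C6 and C8. C4-N2 drops to a single bond. In the product, a double bond joins C3 and C6, and N2 is a neutral ring nitrogen.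

From these structures one would expect partner A to give electrons to partner B. The forecaster reasoned that partner A would have a high-lying filled frontier orbital. It thought partner B would be a poor acceptor, with a high empty orbital and no group to pull electrons. The forecaster argued that the alkyl groups on C3 and C6 would make partner B somewhat richer in electrons and would raise the barrier. The forecaster guessed a barrier from these arguments. The forecaster thought the unsubstituted C8 would be the more nucleophilic end of partner A. It reasoned that C8-C6 would form ahead of C4-C3. C8-C6 should then be the shorter bond at the transition state, and C4-C3 should lag behind it. The forecaster concluded that the transition state would be early, since the forming bonds should still be long and the triple bond should be only partly converted.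

Now the answer, beginning with the saddle point itself. The calculation locates it with a single imaginary frequency of 287i cm-1, and the path has a single stage.

The optimised structure has C4-C3 measuring 2.47 Å at the transition state. The forecast of 2.40 Å for C4-C3 proved 0.07 Å too short, which counts as a hit. At the methylene end, the saddle point shows C8-C6 measuring 2.49 Å. The forecast of 2.25 Å for C8-C6 proved 0.24 Å too short. For scale, the ring of the product has C4-C3 measuring 1.52 Å at the product end of the path and C8-C6 measuring 1.51 Å. The motion across the saddle point divides as follows: of the stretching of the two forming bonds in the imaginary mode, C8-C6 makes up 59%.

How far have the bonds changed? The bond orders are of Wiberg's kind, in the IAO basis and the charges are IAO charges, at B3LYP-D3(BJ)/def2-SVP. On that scale the computed structure has C4-C3 with a bond order of 0.21 at the transition state and C8-C6 with a bond order of 0.21. The bonds already present in the partners appear as C4-N2 with a bond order of 1.33, C8-N2 with a bond order of 1.32 and C3-C6 with a bond order of 2.56. C4-C3 stands at 20% of its change in bond order, and C8-C6 stands at 21% of its change in bond order. At the transition state, C8-C6 and C4-C3 are about equally far along, and along the path C8-C6 and C4-C3 change together. The structure has a synchronicity of 0.99 at the transition state. On average the two forming bonds stand at 20% of their change in bond order at the transition state. The blind forecast that the transition state would be early holds: the saddle point is early.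

Between the partners, partner A has given up 0.13 e of charge at the transition state, and partner B has taken up 0.13 e of charge at the transition state. On the frontier orbitals, the gap from the HOMO of partner B to the LUMO of partner A at B3LYP-D3(BJ)/def2-SVP, 6.8 eV, is larger than the gap from the HOMO of partner A to the LUMO of partner B at B3LYP-D3(BJ)/def2-SVP, 5.3 eV.

Now the energies. Unless the sentence names something else, read every energy as electronic energy at ωB97M-V/def2-TZVP on geometries from B3LYP-D3(BJ)/def2-SVP in the gas phase and every barrier as measured from the complex of the two partners. For the cost of reshaping the partners, the electronic distortion energy of partner B at B3LYP-D3(BJ)/def2-SVP in the gas phase, 8.6 kcal/mol, is larger than that of partner A, 7.5 kcal/mol. Against this cost stands an electronic interaction energy of -14.2 kcal/mol between the two distorted partners at the transition state at B3LYP-D3(BJ)/def2-SVP in the gas phase. The whole step comes with a reaction energy of -76.8 kcal/mol in electronic energy between the minima at the two ends of the path at ωB97M-V/def2-TZVP//B3LYP-D3(BJ)/def2-SVP in the gas phase. The climb to the saddle point comes out as an 8.2 kcal/mol barrier in electronic energy above the complex of the two partners at ωB97M-V/def2-TZVP//B3LYP-D3(BJ)/def2-SVP in the gas phase. The blind forecast of 14.0 kcal/mol for the barrier in electronic energy above the complex of the two partners at ωB97M-V/def2-TZVP//B3LYP-D3(BJ)/def2-SVP in the gas phase proved 5.8 kcal/mol too high.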